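Let us start with what the drawing of the reactant `C=C/[C:6](=[CH:2]\[CH:3]=[CH:7]/[CH3:9])c1ccccc1` gives us. C6 carries a phenyl ring and a vinyl group, and it is double-bonded to C2. From C2 a chain runs through C3 and C7 to C9, with a double bond between C3 and C7. C9 is a methyl group at the end of that chain, and H9 is one of its three hydrogens.

Now we draw the product `[CH2:9]=[CH:7]/[CH:3]=[CH:2]\[C@@H:6](C=C)c1ccccc1` beside it. H9 has moved from C9 over to C6: H9-C6 forms and H9-C9 breaks. Along the chain, C2-C6 drops to a single bond and C7-C3 drops to a single bond, while C3-C2 rises to a double bond and C9-C7 rises to a double bond. C6 then carries the former H9, the phenyl ring, the vinyl group and the chain, which now finishes in a methylene end at C9.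

We locate the saddle point and the minima on both sides at B3LYP-D3(BJ)/def2-SVP, and each other level is a single point on those geometries. How high does this hydrogen shift stand at that level? What do the other levels give? And how far apart are the numbers, level by level?

What follows is electronic energy at B3LYP-D3(BJ)/def2-SVP in the gas phase wherever nothing else is named, with each barrier counted from the reactant at its lowest located minimum. Our hydrogen shift faces a barrier of 40.9 kcal/mol in electronic energy above the reactant at its lowest located minimum at B3LYP-D3(BJ)/def2-SVP in the gas phase. Next on the board we write a barrier of 39.0 kcal/mol in electronic energy above the reactant at its lowest located minimum at PBE0-D3(BJ)/def2-SVP//B3LYP-D3(BJ)/def2-SVP in the gas phase. The third entry, with its own basis set, is a barrier of 42.4 kcal/mol in electronic energy above the reactant at its lowest located minimum at ωB97M-V/def2-TZVP//B3LYP-D3(BJ)/def2-SVP in the gas phase.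

Now we turn to the two ends of the step. Our hydrogen shift comes with a reaction energy of 10.7 kcal/mol in electronic energy between the separate, relaxed molecules of the two sides at B3LYP-D3(BJ)/def2-SVP in the gas phase. Beside it we place a reaction energy of 10.8 kcal/mol in electronic energy between the separate, relaxed molecules of the two sides at PBE0-D3(BJ)/def2-SVP//B3LYP-D3(BJ)/def2-SVP in the gas phase. The third entry here is a reaction energy of 7.1 kcal/mol in electronic energy between the separate, relaxed molecules of the two sides at ωB97M-V/def2-TZVP//B3LYP-D3(BJ)/def2-SVP in the gas phase.

Back to the saddle point, taking the differences from the geometry's own level in the same order. Going from B3LYP-D3(BJ)/def2-SVP to PBE0-D3(BJ)/def2-SVP//B3LYP-D3(BJ)/def2-SVP, in electronic energy in the gas phase, lowers the barrier, counted from the reactant at its lowest located minimum, by 1.8 kcal/mol. For the third entry, going from B3LYP-D3(BJ)/def2-SVP to ωB97M-V/def2-TZVP//B3LYP-D3(BJ)/def2-SVP, in electronic energy in the gas phase, raises the barrier, counted from the reactant at its lowest located minimum, by 1.6 kcal/mol.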